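The question gives this structure: `CCNC(=[O:3])[c:12]1n[o:1][c:9](-[c:4]2[cH:2]c(C(C)C)c(O)c[c:10]2[OH:5])[c:7]1[NH:6][C:8](=O)c1cc(C(C)=O)on1`. Start at the ethyl end: an ethyl group sits on an amide nitrogen, and that amide, with its carbonyl oxygen O3, hangs from C12 of a five-membered ring. Walking round that ring from C12, we pass a ring nitrogen and then O1 to reach C9, and C7 completes the ring back to C12. C7 carries N6, which holds H6 and the acyl carbon C8, and C8 leads on to another five-membered ring bearing an acetyl group. From C9, the bond C9-C4 leaves for a six-membered ring that carries an isopropyl group and hydroxy groups, one of them O5. This bond is the moving part. What happens here is a biaryl-type turn through the plane. Of the four atoms beside the axis, O1 is bare, C7 bears a nitrogen substituent, C2 bears a hydrogen and C10 bears a hydroxy group.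

The forecaster, blind to any figure, reasoned that the flat form asked for is the less crowded of the planar arrangements, with N6 and its acyl group against the small H2 and the hydroxyl pointing its hydrogen at the ring oxygen in a weak contact. It judged that the five-membered ring splays its substituents away from the aryl ring, which eases the clash further. It took the contact between N6 and H2 as the main cost, one that also forces the amide out of the plane of its ring and strains the nearby groups. It expected conjugation between the electron-rich aryl ring and the electron-poor five-membered ring to repay part of this. It pictured a start twisted by a moderate amount, with the amide nitrogen pushing the rings apart. It also reasoned that hydrogen bonds from the hydroxyl or from H6 to nearby acceptors could deepen the starting minimum and be partly lost on flattening, which pushes the barrier above what a plain one-sided ortho contact gives. Its final call allowed for some of that loss.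

Now to the calculation. Gas phase and electronic energy hold throughout, and the start of the turn is the zero. The neural network potential OrbMol v2 was trained to reproduce ωB97M-V/def2-TZVPD; only one starting conformer was followed. The calculation finds a saddle point 2.8 kcal/mol above the start. On the barrier the forecaster said 4.0 kcal/mol, which is 1.2 kcal/mol too high. 0.9 kcal/mol parts the two ends, which count as level.

The geometry of the crossing comes next. In the flat form C7 lines up with C2, and O1 with C10. At the start the angle between the two ring planes is about 40°, at the saddle point 9°, at the end about 45°. On the twist at the start the forecaster said 43°, which is about 3° too wide. The dihedral angle C7-C9-C4-C10 is -169° at the saddle point. C9-C4 stays at 1.46 Å throughout. At the saddle point the angle C9-C4-C2 comes to 119°; it is 118° at the start and 119° at the end. C8···H2 closes to 2.39 Å at the saddle point. Opposite that contact, the nearest approach on that side is O1···O5 at 2.59 Å. Attention then goes to the amide arm. At the saddle point H6···O3 comes to 2.4 Å; it is 2.2 Å at the start and 2.8 Å at the end. C7-N6 turns as well on the way. Only this passage was computed, not the one that brings C7 past C10.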